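What happens in `Clc1cccc(CC[S@@H+:9][SiH2-:8])c1>>Clc1cccc(CC[S:9][SiH3:8])c1`, and what barrier do I carry for it?

Si8-H9 has to form and S9-H9 has to break. The step drawn here, read from left to right, is a shift of a hydrogen from sulfur to silicon in the Lewis adduct of a silylene with a single thiol molecule, the second half of the insertion into the S-H bond, computed in the gas phase. Take the left-hand structure. S9 has three bonded partners: H9, Si8 and a methylene carbon. It bears a formal positive charge, and the drawing marks it as a stereocentre. Si8 bears the formal negative charge and carries two hydrogens of its own besides its bond to S9. The methylene carbon on S9 is one end of a two-carbon chain whose other end stands on a benzene ring, and a chlorine sits on that ring meta to the chain. H9 passes from S9 to Si8. In the right-hand structure the formal charges and the stereocentre mark are gone from the drawing. Si8 now carries three hydrogens, the former H9 among them, and its fourth partner is S9. S9 has two partners, Si8 and the methylene carbon.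

The structures are the gas-phase ones throughout, and a solvent model is laid on them in single-point calculations; barriers are told in electronic energy, at B3LYP-D3(BJ)/def2-SVP; every barrier is taken from the reactant at its lowest located minimum. For this step the calculation gives a barrier of 15.6 kcal/mol in the gas phase and of 19.7 kcal/mol in a conductor-like polarizable continuum model of acetonitrile; that makes a shift of +4.1 kcal/mol. Across the 141 steps counted in this class, a median shift of +3.7 kcal/mol is found, and a span of +2.8 kcal/mol to +4.6 kcal/mol for eight of ten; this step, itself counted, lies within that span. Where a further step of this class comes in, the barrier in the gas phase plus 3.7 kcal/mol serves as the estimate of the one in the conductor-like model of acetonitrile; the margin on that is 0.9 kcal/mol, the farthest that the span runs from its median; the margin speaks of the shift alone and leaves open whether the continuum model is right. Carried out on this step, the rule gives 15.6 kcal/mol plus 3.7 kcal/mol, that is 19.3 kcal/mol; computed in the conductor-like model of acetonitrile, the barrier is 19.7 kcal/mol, and that leaves 0.4 kcal/mol, inside the margin; the barrier in the gas phase, left as it is, lies 4.1 kcal/mol from the value computed in the conductor-like model of acetonitrile.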